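`CSC1=[CH:6][C@@H:1]2[N:3]=[N:8][C@@:7]1(C)[N:5]=[N:10]2`

A methyl group stands on C7 and a hydrogen on C1, the two bridgehead carbons of the reactant in `CSC1=[CH:6][C@@H:1]2[N:3]=[N:8][C@@:7]1(C)[N:5]=[N:10]2>>CSc1[c:7](C)[n:8][n:3][cH:1][cH:6]1.[N:10]#[N:5]`. The step drawn here, read from left to right, is a retro-Diels-Alder loss of dinitrogen from the bicyclic adduct of an azine and an alkyne.

What stands next to these two carbons? The carbon beside C7 bears a methylthio group, and its double-bond partner, C6, lies beside C1 and bears a hydrogen. The sulfur group thus sits one atom away from a bond that breaks, on the side of C7.

What holds the reactant, `CSC1=[CH:6][C@H:1]2[N:10]=[N:5][C@:7]1(C)[N:8]=[N:3]2`, together? Three bridges of two atoms each join C1 to C7. One is the carbon pair just named. The second is N3 and N8, doubly bonded to each other, with N3 on C1 and N8 on C7. The third is N5 and N10, also doubly bonded, with N5 on C7 and N10 on C1.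

What stands on the product side? The first molecule, `CSc1[cH:6][cH:1][n:3][n:8][c:7]1C`, is a pyridazine: a single six-membered ring with N3 and N8 side by side. The second, `[N:10]#[N:5]`, is dinitrogen, made of N5 and N10.

Which bonds are gone, and which are new? Two bonds break: C7-N5 and N10-C1. No new bond joins two atoms that stood apart in the reactant. N5-N10 becomes a triple bond. N3-N8, drawn double in the reactant, becomes a ring bond of the pyridazine, and C7-N8, C1-N3 and C1-C6, all drawn single, become ring bonds of it as well.

The class is one in which one molecule becomes two; a single level serves throughout, B3LYP-D3(BJ)/def2-SVP in the gas phase, for geometries and harmonic frequencies too; for both reaction energies the reactant side's energy is taken off the product side's: a difference between the separate, relaxed molecules of the two sides; each species counts as an ideal gas at 1 atm, 298.15 K.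

This step's reaction energy is -60.3 kcal/mol in electronic energy and -73.5 kcal/mol in free energy: a correction of -13.2 kcal/mol.

By itself the entropy term is -12.3 kcal/mol: each of the two products has translation and rotation of its own, where the one reactant had a single share; beside the entropy term stands -0.9 kcal/mol of zero-point energy and thermal enthalpy.

Across all classes, over 8,144 computed steps in which one molecule becomes two (none larger than 24 non-hydrogen atoms), the median of the corrections is -15.1 kcal/mol and four in five fall between -17.1 kcal/mol and -13.3 kcal/mol; where no class is known, take 15.1 kcal/mol off the electronic reaction energy and keep a margin of 2.0 kcal/mol. That margin comes from the steps counted, most of which lose a small molecule, and does not hold for every class: many steps that split a molecule take off about 18 kcal/mol.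

In this class by itself 44 steps are counted: a median correction of -13.4 kcal/mol, with four in five from -14.2 kcal/mol to -13.1 kcal/mol; the step told here stands inside that range.

With the class known, take 13.4 kcal/mol off a further step's electronic reaction energy to get the one in free energy, with a margin of 0.8 kcal/mol, that range's farthest reach from its median; the margins told here describe the correction's spread, not the reaction energy's accuracy.

On this step the coarser rule gives -75.4 kcal/mol against -73.5 kcal/mol computed: 1.9 kcal/mol apart, inside the coarser rule's margin of 2.0 kcal/mol.

With the class's median instead, -60.3 kcal/mol less 13.4 kcal/mol makes -73.7 kcal/mol, 0.2 kcal/mol away from the computed -73.5 kcal/mol, inside the class's margin of 0.8 kcal/mol; the nearer estimate is the class's.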